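`FC(F)(F)[C:9]#[N+:6][S-:1].C[C:8](C)=[CH:2]CC#N>>C[C:8]1(C)[S:1][N:6]=[C:9](C(F)(F)F)[C@@H:2]1CC#N`

`N#CC[C:9]#[N+:6][S-:1].C[C:8](C)=[CH:2]CC#N>>C[C:8]1(C)[S:1][N:6]=[C:9](CC#N)[C@H:2]1CC#N`

The pair shown is made of two reactions of a single class: from left to right as drawn, a 1,3-dipolar cycloaddition of a nitrile sulfide to an alkene each time.

The single change between the two structures is the group on C9: a trifluoromethyl group in the trifluoromethyl member, a cyanomethyl group in the cyanomethyl member. On the left-hand side of each reaction stand two separate molecules. One is the nitrile sulfide, a chain of S1, N6 and C9 with a formal negative charge on S1, a formal positive charge on N6 and a triple bond between N6 and C9. The other is the alkene, with a double bond between C2 and C8; C8 carries two methyl groups, and C2 carries a hydrogen and a cyanomethyl group of its own, which is not the varied group. On the right-hand side stands one molecule with no formal charges, built on a five-membered ring of C2, C8, S1, N6 and C9. Two bonds form, C9-C2 and S1-C8. No bond is lost outright: C2-C8 drops to a single bond, and C9-N6 is drawn double on the right-hand side. The varied group sits directly on C9 on both sides, and C9 is an atom whose bonds change. On the left-hand side C9 is bonded to N6 and the group; on the right-hand side it is bonded to N6, C2 and the group.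

The level B3LYP-D3(BJ)/def2-SVP and electronic energy are common to the four reaction energies; reactants and products keep their gas-phase structures, and the solvent model is applied to these in a single-point calculation; lower means further towards the negative; at 1.0 kcal/mol or less apart, two reaction energies are too close to call; one definition serves both members: right-hand side less left-hand side, taken between the separate, relaxed molecules of the two sides.

The trifluoromethyl member has a reaction energy of -53.5 kcal/mol in the gas phase, the cyanomethyl member one of -50.3 kcal/mol; the two differ by 3.2 kcal/mol, with the trifluoromethyl member the lower.

For the reaction energy in a conductor-like polarizable continuum model of toluene the calculation returns -53.5 kcal/mol for the trifluoromethyl member and -48.2 kcal/mol for the cyanomethyl member: the trifluoromethyl member is lower in reaction energy by 5.3 kcal/mol.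

The difference, the cyanomethyl member's reaction energy less the trifluoromethyl member's, is itself a reaction energy: that of a formal exchange, the cyanomethyl member's reaction run forwards and the trifluoromethyl member's run backwards.

The trifluoromethyl member's reaction energy shifts by 0.0 kcal/mol between the gas phase and the conductor-like model of toluene; the cyanomethyl member's shifts by +2.1 kcal/mol; that takes the difference from +3.2 kcal/mol to +5.3 kcal/mol: a change of 2.1 kcal/mol.

For 1,131 pairs from 621 reactions of the class, signs aside, the median is 1.4 kcal/mol for a reaction energy's shift and 0.4 kcal/mol for a difference's change, and 0.8 kcal/mol bounds the change in eight pairs out of ten; for the 879 pairs that can be ranked in the gas phase, the ranking in the conductor-like model of toluene is the same in 854, reversed in 1 and too close to call in 24; this pair is part of that count.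

In the case of one more pair from this class, the difference in the gas phase serves as the estimate in the conductor-like model of toluene, to within 0.8 kcal/mol eight times out of ten; of the 879 ranked pairs the ranking survives in 854; for a single reaction energy the median shift is 1.4 kcal/mol, two times the difference's 0.4 kcal/mol or more; the 0.8 kcal/mol reflects how the differences scatter, not how accurate the continuum model is.

Held against that rule, this pair's difference changes by 2.1 kcal/mol, outside the rule's 0.8 kcal/mol; in the gas phase as in the conductor-like model of toluene, the lower reaction energy belongs to the trifluoromethyl member.

How often such an estimate holds was counted on some computed cases of the class; for further cases it may hold less often.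

On the same geometries the more reliable ωB97M-V/def2-TZVP gives gas-phase reaction energies of -61.5 kcal/mol for the trifluoromethyl member and -57.8 kcal/mol for the cyanomethyl member.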